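Start with what the forecaster thought on seeing `[CH2:1]=[NH+:9][CH2-:5].FC(F)[C:7]1=[CH:8]CCC1>>FC(F)[C@@:7]12CCC[C@@H:8]1[CH2:5][NH:9][CH2:1]2`: the small three-atom unit on the left should carry a very high-lying filled orbital and should act as a strong nucleophile toward the alkene.

As drawn, from left to right, this step is a 1,3-dipolar cycloaddition of an azomethine ylide to an alkene.

The ring that holds the reacting double bond sits under the dipole's middle atom, and the group on that ring's reacting carbon points away from that atom.

For the names you will need, partner A is `[CH2:1]=[NH+:9][CH2-:5]`, which bears C1, C5 and N9, and partner B is `FC(F)[C:7]1=[CH:8]CCC1`, which bears C7 and C8.

Read the drawing with me before going on. C1 and C5 are the two carbons on either side of N9, which bears the positive charge, and C5 bears the negative one. C7 carries the difluoromethyl group and has no hydrogen, while C8 has one hydrogen. Both sit in a five-membered ring, joined through three methylene groups. C1-C7 forms, C5-C8 forms, and C7-C8 and C1-N9 each drop to a single bond. You end with a new five-membered ring holding N9, fused to the old ring along C7-C8.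

How high should the barrier be, then? The forecaster reasoned that the difluoromethyl group would lower the empty orbital of partner B and help partner A donate into it. The forecaster also argued that a fully substituted C7 carrying that group would be costlier to approach than C8. It concluded that the barrier would be low, though still appreciable, when counted from the complex of the two partners.

What about the two new bonds? The forecaster expected C5-C8 to be the shorter bond at the transition state because C8 should be the easier end to reach and the more electrophilic one. C1-C7 should stay the longer of the two.

And where along the path should the transition state lie? The forecaster reasoned that the step would release a great deal of energy. It concluded that the transition state would be early, with both forming bonds still long.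

Now to the calculation: unless the sentence names something else, read every energy as electronic energy at ωB97M-V/def2-TZVP on geometries from B3LYP-D3(BJ)/def2-SVP in the gas phase and every barrier as measured from the complex of the two partners.

What do the frontier orbitals look like? You have the HOMO of partner A at -4.3 eV at B3LYP-D3(BJ)/def2-SVP and, for the other molecule, the HOMO of partner B at -7.1 eV at B3LYP-D3(BJ)/def2-SVP. The empty orbitals sit at the LUMO of partner B at -0.2 eV at B3LYP-D3(BJ)/def2-SVP and the LUMO of partner A at 0.1 eV at B3LYP-D3(BJ)/def2-SVP. The gap from the HOMO of partner B to the LUMO of partner A at B3LYP-D3(BJ)/def2-SVP, 7.2 eV, is larger than the gap from the HOMO of partner A to the LUMO of partner B at B3LYP-D3(BJ)/def2-SVP, 4.1 eV.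

How does the path run? The path runs in one stage, and the saddle point has a single imaginary frequency of 236i cm-1. The step as a whole comes to a reaction energy of -70.2 kcal/mol at ωB97M-V/def2-TZVP//B3LYP-D3(BJ)/def2-SVP in the gas phase, in electronic energy, between the minima at the two ends of the path.

How high is the climb?

With the saddle point and the minima on both sides kept as optimised at B3LYP-D3(BJ)/def2-SVP, the barrier in electronic energy above the complex of the two partners in the gas phase comes to 3.1 kcal/mol at B3LYP-D3(BJ)/def2-SVP, 5.3 kcal/mol at B3LYP/6-31G(d), 2.4 kcal/mol at B3LYP-D3(BJ)/6-31G(d), 3.0 kcal/mol at PBE0-D3(BJ)/def2-TZVP and 4.2 kcal/mol at ωB97M-V/def2-TZVP.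

The blind forecast of 11.0 kcal/mol for the barrier in electronic energy above the complex of the two partners at ωB97M-V/def2-TZVP//B3LYP-D3(BJ)/def2-SVP in the gas phase proved 6.8 kcal/mol too high.

Now open up the optimised structure and take the two new bonds one at a time. You find C5-C8 measuring 2.52 Å at the transition state.

The forecast of 2.20 Å for C5-C8 proved 0.32 Å too short.

Turn to the bond at the carbon with the difluoromethyl group, and you read C1-C7 measuring 2.57 Å.

The forecast of 2.45 Å for C1-C7 proved 0.12 Å too short, which counts as a hit.

For comparison, the finished ring has C1-C7 measuring 1.55 Å at the product end of the path and C5-C8 measuring 1.56 Å.

How far have the bonds come? You need one more convention for that: charges are IAO charges and bond orders are Wiberg bond orders in the IAO basis, at B3LYP-D3(BJ)/def2-SVP. Between the partners, partner A has given up 0.14 e of charge at the transition state, and partner B has taken up 0.14 e of charge at the transition state. Inside the partners you see a bond order of 1.37 for C1-N9 at the transition state, a bond order of 1.62 for C7-C8 and a bond order of 1.34 for N9-C5. The new bonds carry a bond order of 0.19 for C1-C7 and a bond order of 0.23 for C5-C8.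

Put those on a scale from reactant to product. C1-C7 has covered 19% of the way to its product bond order, and C5-C8 has covered 22% of the way to its product bond order. C5-C8 and C1-C7 are about equally far along at the transition state, and the pair shows a synchronicity of 0.93 at the transition state. The two forming bonds have made 20% of their change in bond order on average at the transition state.

The blind forecast that the transition state would be early holds: the saddle point is early.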